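On seeing `[CH:4]#[C:3][C@@H:7]([O:9][CH:5]=[CH2:1])c1cccc(F)c1` and its product `O=CCC=C=Cc1cccc(F)c1`, the forecaster thought of a single rearrangement through one cyclic transition state. It reasoned that no intermediate would lie between the two structures.

What has to change can be read from the drawing. O9-C7 breaks and C1-C4 forms. C5-O9 rises to a double bond, and C7-C3 rises to a double bond as well. C1-C5 drops to a single bond, and C3-C4 drops from a triple to a double bond. The reacting atoms O9, C7, C3, C4, C1 and C5 close a ring of six atoms at the transition state. The fluorophenyl group stands on C7, with the fluorine in the meta position.

How high would the barrier be? The forecaster reasoned that C7 would take on some positive character while the departing oxygen took on negative character. It expected the aryl group on C7 to stabilise the transition state for that reason. The forecaster thought the fluorine would work against this only weakly. It also expected the change from a triple bond to an allene to carry a cost compared with a rearrangement of alkenes alone, so that the barrier should stay near the usual range for such shifts.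

What would the geometry look like? The forecaster expected the aryl group to pull the arrangement toward the dissociative side, with the carbon-oxygen bond stretched further than the carbon-carbon contact would have closed. Both bonds were expected to stand about midway between their reactant and product states, and the guessed position of the transition state was central.

Now the geometry from the calculation. The new carbon-carbon bond ends as C1-C4 at 1.51 Å at the product end of the path, and the optimised saddle point has C1-C4 at 2.42 Å at the transition state. On this distance, the forecast of 2.30 Å for C1-C4 was 0.12 Å too short, which counts as a hit.

The carbon-oxygen bond starts as O9-C7 at 1.43 Å at the reactant end of the path and is found as O9-C7 at 1.89 Å at the transition state. The forecast of 2.02 Å for O9-C7 was 0.13 Å too long, which counts as a hit.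

Next comes the height of the saddle point. For the energies, the level is ωB97M-V/def2-TZVP//B3LYP-D3(BJ)/def2-SVP in the gas phase and the energies are given in electronic energy, unless something else is named; a barrier is counted from the minimum at the reactant end of the path. The climb comes out as a barrier in electronic energy above the minimum at the reactant end of the path at ωB97M-V/def2-TZVP//B3LYP-D3(BJ)/def2-SVP in the gas phase that comes to 29.7 kcal/mol. Here the blind forecast of 27.5 kcal/mol for the barrier in electronic energy above the minimum at the reactant end of the path at ωB97M-V/def2-TZVP//B3LYP-D3(BJ)/def2-SVP in the gas phase was 2.2 kcal/mol too low.

The remaining question is where on the path the saddle point lies. In what follows, by bond order is meant the Wiberg bond order in the IAO basis, by charge the IAO charge, at B3LYP-D3(BJ)/def2-SVP. In these terms O9-C7 stands at 52% of its change in bond order at the transition state, and C1-C4 stands at 23% of its change in bond order. For the pair, on average the two forming and breaking bonds stand at 38% of their change in bond order. As to the position, the blind forecast that the transition state would be central does not hold: the transition state is early.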